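Let us start at the reacting atoms in `N#C/[CH:2]=[CH:5]/[CH:7]=[CH2:3].c1ccc([C:4](c2ccccc2)=[S:1])cc1>>N#C[C@@H:2]1[CH:5]=[CH:7][CH2:3][C:4](c2ccccc2)(c2ccccc2)[S:1]1`. C2 carries the cyano group and one hydrogen. C3 is a bare methylene end, with C5 and C7 between it and C2. C4 carries the two phenyl groups, and S1 is bonded to C4 alone. Reading across the arrow, C3-C4 forms and C2-S1 forms. C7-C5 rises to a double bond, C3-C7 drops to a single bond, C5-C2 drops to a single bond and C4-S1 drops to a single bond. The product ring has six atoms: S1, C2, C5, C7, C3 and C4.

As drawn, from left to right, this step is a hetero-Diels-Alder reaction of a diene with a thiocarbonyl compound.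

How high is the barrier of this step? And when we say the barrier, which kind of energy do we mean, counted from where, with which method and in which medium? We need one place to stand. The level is ωB97M-V/def2-TZVP//B3LYP-D3(BJ)/def2-SVP in the gas phase, the energies are given in electronic energy and a barrier is counted from the separated molecules, unless something else is named. From there, the step has a barrier of 18.1 kcal/mol at ωB97M-V/def2-TZVP//B3LYP-D3(BJ)/def2-SVP in the gas phase, in electronic energy, above the separated molecules.

Now we walk through the kinds of energy. Zero-point energy comes in next, and the step has a barrier of 19.2 kcal/mol at ωB97M-V/def2-TZVP//B3LYP-D3(BJ)/def2-SVP in the gas phase, in electronic energy with zero-point energy, above the separated molecules. The enthalpy of activation is the enthalpy of the saddle point minus that of the separated molecules, with the zero-point energy, the thermal energy and the pressure-volume term all included. For this step we write down a barrier of 18.6 kcal/mol at ωB97M-V/def2-TZVP//B3LYP-D3(BJ)/def2-SVP in the gas phase, in enthalpy, above the separated molecules. The next entry on the board is a barrier of 32.5 kcal/mol at ωB97M-V/def2-TZVP//B3LYP-D3(BJ)/def2-SVP in the gas phase, in free energy (harmonic, 1 atm), above the separated molecules. Seen from the level of the geometries, the barrier, counted from the separated molecules, rises by 14.4 kcal/mol when free energy (harmonic, 1 atm) takes the place of electronic energy at B3LYP-D3(BJ)/def2-SVP in the gas phase. Turning to the treatment of the low modes, we write a barrier of 33.4 kcal/mol at ωB97M-V/def2-TZVP//B3LYP-D3(BJ)/def2-SVP in the gas phase, in free energy (low modes after Grimme, 1 atm), above the separated molecules. The standard state is the last thing we change. With the harmonic treatment, the step has a barrier of 30.6 kcal/mol at ωB97M-V/def2-TZVP//B3LYP-D3(BJ)/def2-SVP in the gas phase, in free energy (harmonic, 1 M), above the separated molecules. With the low modes treated the other way, it has a barrier of 31.5 kcal/mol at ωB97M-V/def2-TZVP//B3LYP-D3(BJ)/def2-SVP in the gas phase, in free energy (low modes after Grimme, 1 M), above the separated molecules.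

Next we keep the geometries and change the method. The barrier in electronic energy above the separated molecules in the gas phase, always with the saddle point and the minima on both sides as optimised at B3LYP-D3(BJ)/def2-SVP, comes to 12.2 kcal/mol at B3LYP-D3(BJ)/def2-SVP, 16.2 kcal/mol at M06-2X/6-31G(d), 17.9 kcal/mol at M06-2X/def2-TZVP, 20.9 kcal/mol at ωB97X-D/def2-TZVP and 18.1 kcal/mol at ωB97M-V/def2-TZVP. Let us take each against the level of the geometries. Going from B3LYP-D3(BJ)/def2-SVP to M06-2X/6-31G(d)//B3LYP-D3(BJ)/def2-SVP, in electronic energy in the gas phase, raises the barrier, counted from the separated molecules, by 4.0 kcal/mol. In the same way, going from B3LYP-D3(BJ)/def2-SVP to M06-2X/def2-TZVP//B3LYP-D3(BJ)/def2-SVP, in electronic energy in the gas phase, raises the barrier, counted from the separated molecules, by 5.7 kcal/mol. The third comparison is this one: going from B3LYP-D3(BJ)/def2-SVP to ωB97X-D/def2-TZVP//B3LYP-D3(BJ)/def2-SVP, in electronic energy in the gas phase, raises the barrier, counted from the separated molecules, by 8.7 kcal/mol.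

Solvent comes last on our board. At B3LYP-D3(BJ)/def2-SVP, in electronic energy, a conductor-like polarizable continuum model of toluene in place of the gas phase moves the barrier, counted from the separated molecules, by 0.9 kcal/mol: the two values count as about the same. Beside it, at B3LYP-D3(BJ)/def2-SVP, in electronic energy, the SMD (solvation model based on density) continuum model of toluene in place of the gas phase raises the barrier, counted from the separated molecules, by 2.4 kcal/mol. For the second solvent, at B3LYP-D3(BJ)/def2-SVP, in electronic energy, a conductor-like polarizable continuum model of acetonitrile in place of the gas phase raises the barrier, counted from the separated molecules, by 1.7 kcal/mol. Next to that on the board, at B3LYP-D3(BJ)/def2-SVP, in electronic energy, the SMD (solvation model based on density) continuum model of acetonitrile in place of the gas phase raises the barrier, counted from the separated molecules, by 2.2 kcal/mol.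

Where does the step lead? It has a reaction energy of -17.7 kcal/mol at B3LYP-D3(BJ)/def2-SVP in the gas phase, in electronic energy, between the minima at the two ends of the path. It has a reaction energy of -25.2 kcal/mol at ωB97M-V/def2-TZVP//B3LYP-D3(BJ)/def2-SVP in the gas phase, in electronic energy, between the minima at the two ends of the path.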